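Let us put the step on the board and read it slowly: `Clc1cccc([N:8]=[N+:7]=[N-:5])c1.C[C:4]#[C:6]C(F)F>>C[c:4]1[n:8](-c2cccc(Cl)c2)[n:7][n:5][c:6]1C(F)F`. On the left, a methyl group sits on C4 and a difluoromethyl group on C6, and these two carbons are joined by a triple bond. The other molecule is a chain of three nitrogens, drawn with a positive charge on N7 and a negative charge on N5. N8 carries a benzene ring with a chlorine meta to the chain, while N5, at the far end, carries nothing at all. Partner A is `[N-:5]=[N+:7]=[N:8]c1cccc(Cl)c1`, which bears N5, N7 and N8, and partner B is `C[C:4]#[C:6]C(F)F`, which bears C4 and C6.

As drawn, from left to right, this step is a 1,3-dipolar cycloaddition of an azide to an alkyne.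

Now we compare the two sides. Two bonds form, N8-C4 and N5-C6. N7 takes part in neither of them. Every atom of both molecules stays in the product, which contains a new five-membered ring of three nitrogens and two carbons. The aryl group ends up on the ring nitrogen next to the methyl-bearing carbon, and the difluoromethyl-bearing carbon ends up beside the bare nitrogen.

Several things are open at this stage. Which partner gives electrons to the other? What does the path look like, and what does its highest point look like? How high is that point, and where does the step end?

We begin with the electrons and compare the two orbital pairings. The gap from the HOMO of partner A to the LUMO of partner B at B3LYP-D3(BJ)/def2-SVP, 6.8 eV, is larger than the gap from the HOMO of partner B to the LUMO of partner A at B3LYP-D3(BJ)/def2-SVP, 6.5 eV. The bond orders are of Wiberg's kind, in the IAO basis and the charges are IAO charges, at B3LYP-D3(BJ)/def2-SVP. At the saddle point, partner A has taken up 0.04 e of charge at the transition state, and partner B has given up 0.04 e of charge at the transition state.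

Next comes the shape of the path. The path has a single stage, and its saddle point has a single imaginary frequency of 362i cm-1. There the five reacting atoms form a ring, and the optimised structure has lengths of 2.29 Å for N8-C4 and 2.10 Å for N5-C6 at the transition state. For scale, the finished ring has an N8-C4 distance of 1.37 Å at the product end of the path and an N5-C6 distance of 1.36 Å.

Distances alone leave us short of a measure of bonding, so we turn to electron counts between atoms. The new contacts show N8-C4 with a bond order of 0.24 at the transition state and N5-C6 with a bond order of 0.32. The bonds already present in the partners show N8-N7 with a bond order of 1.42, N7-N5 with a bond order of 2.11 and C4-C6 with a bond order of 2.45.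

How far has each new bond come? N8-C4 stands at 19% of its change in bond order, and N5-C6 stands at 24% of its change in bond order. Where between reactant and product does this point lie? On average the two forming bonds stand at 21% of their change in bond order, and this is an early transition state.

Only now do we ask about energy. Unless something else is named, an energy here is a free energy (harmonic, 1 M) at ωB97M-V/def2-TZVP on geometries from B3LYP-D3(BJ)/def2-SVP in the gas phase and a barrier is counted from the complex of the two partners. How high is the climb to the saddle point? The calculation arrives at a barrier of 25.9 kcal/mol at ωB97M-V/def2-TZVP//B3LYP-D3(BJ)/def2-SVP in the gas phase, in free energy (harmonic, 1 M), above the complex of the two partners. And where does the step end? For the finished ring, the computed result is a -61.5 kcal/mol reaction energy at ωB97M-V/def2-TZVP//B3LYP-D3(BJ)/def2-SVP in the gas phase, in free energy (harmonic, 1 M), between the minima at the two ends of the path.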